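`O=[C:5]=[CH:2]Cl.COCC[CH:4]=[O:1]>>COCC[C@@H:4]1[C@@H:2](Cl)[C:5](=O)[O:1]1`

`O=[C:5]=[CH:2]F.COCC[CH:4]=[O:1]>>COCC[C@@H:4]1[C@@H:2](F)[C:5](=O)[O:1]1`

Read from left to right, both reactions drawn here are of one class: each is a [2+2] cycloaddition of a ketene with a carbonyl compound to a beta-lactone.

Same in both: the aldehyde partner and the ketene skeleton. The aldehyde is a three-carbon chain with a methoxy group at its far end, and its carbonyl carbon C4 is double-bonded to O1. In the chloro member and in the fluoro member alike, the ketene has C2 double-bonded to C5, and C5 also carries its own oxygen through a double bond. Two bonds form in each reaction: C2-C4 and C5-O1. C2-C5 drops to a single bond, and C4-O1 drops to a single bond. No atom leaves either molecule. The one group that changes is the halogen on C2: chlorine in the chloro member, fluorine in the fluoro member. It sits directly on a reacting atom: C2 is one end of the new bond C2-C4. Each product is a beta-lactone with a four-membered ring. Going round that ring: O1, C4, C2, C5, and back to O1. In the product, C4 holds the methoxy-ended chain, C2 holds the halogen and one hydrogen, and C5 is the carbonyl carbon.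

Every barrier below is an electronic energy in the gas phase; both levels use one set of geometries, optimised at B3LYP-D3(BJ)/def2-SVP; two barriers that lie 1.0 kcal/mol or less apart count as too close to call; for either member a barrier is the height above the separated molecules.

At B3LYP/def2-SVP one finds a barrier of 14.8 kcal/mol for the chloro member and of 9.7 kcal/mol for the fluoro member: the fluoro member has the lower barrier, by 5.1 kcal/mol.

For the chloro member the barrier at B3LYP-D3(BJ)/def2-SVP is 9.2 kcal/mol, for the fluoro member it is 4.6 kcal/mol, a gap of 4.6 kcal/mol with the fluoro member as the lower.

Between B3LYP/def2-SVP and B3LYP-D3(BJ)/def2-SVP the two barriers move by -5.6 kcal/mol (the chloro member) and -5.1 kcal/mol (the fluoro member); taken as the fluoro member's barrier less the chloro member's, the gap is -5.1 kcal/mol at B3LYP/def2-SVP and -4.6 kcal/mol at B3LYP-D3(BJ)/def2-SVP, a move of 0.5 kcal/mol.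

For the 461 pairs counted in this class, which 357 reactions make up, a barrier's move has a median size of 5.6 kcal/mol, a gap's move one of 0.7 kcal/mol, and eight of ten gaps move by no more than 1.4 kcal/mol; 356 of the pairs have a gap that is called at B3LYP/def2-SVP: at B3LYP-D3(BJ)/def2-SVP the order is kept in 318 of these, turned round in 1 and too close to call in 37; the count takes in this pair too.

Where a further pair of the class comes in, the gap at B3LYP-D3(BJ)/def2-SVP is estimated as the gap at B3LYP/def2-SVP, plus or minus 1.4 kcal/mol in eight cases of ten; against a gap's 0.7 kcal/mol, a barrier's own median move is 5.6 kcal/mol: twice as much or more; none of these numbers says how accurate either level is.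

This pair's gap moves by 0.5 kcal/mol, within the allowance of 1.4 kcal/mol; the pair's order holds: the fluoro member has the lower barrier at B3LYP/def2-SVP and at B3LYP-D3(BJ)/def2-SVP.

How often such an estimate holds was counted on some computed cases of the class; for further cases it may hold less often.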